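`CC[S:7]([CH2:2][CH3:5])=[N:6]S(=O)(=O)COC`

One bond has to be made, H5-N6, and two have to be broken, H5-C5 and C2-S7, in the reaction as drawn: `CC[S:7]([CH2:2][CH3:5])=[N:6]S(=O)(=O)COC>>[CH2:5]=[CH2:2].CC[S:7][NH:6]S(=O)(=O)COC`. As drawn, from left to right, this step is a syn elimination of a sulfilimine over five centres, the nitrogen taking the beta hydrogen, giving an alkene and a sulfenamide.

The starting molecule, `CC[S:7]([CH2:2][CH3:5])=[N:6]S(=O)(=O)COC`, has two ethyl groups on S7 and a double bond from S7 to N6. One of these ethyl groups is the reacting one: its methylene carbon C2 is bonded to S7, and its methyl carbon C5 carries H5. N6 carries a sulfonyl group, whose sulfur bears two oxygens and a methoxymethyl group.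

Two molecules stand on the product side. One is ethene, `[CH2:5]=[CH2:2]`, built from C5 and C2, each carbon with two hydrogens. C5-C2 rises to a double bond. The other is the sulfenamide `CC[S:7][NH:6]S(=O)(=O)COC`. H5 passes from C5 to N6, and N6 then carries the former H5 and the sulfonyl group. S7 has two neighbours on this side, the remaining ethyl group and N6, and a single bond joins S7 and N6.

The two levels differ in how the energy is computed, not in the structures: the geometries are those of B3LYP-D3(BJ)/def2-SVP; by reaction energy is meant the difference between the separate, relaxed molecules of the two sides; electronic energies in the gas phase are used throughout. This step's reaction energy is 7.6 kcal/mol at M06-2X/def2-TZVP and 8.5 kcal/mol at ωB97M-V/def2-TZVP; the shift is +0.9 kcal/mol. Within the class, over 95 counted steps, shifts run from +0.6 kcal/mol to +1.4 kcal/mol in eight cases of ten, with a median of +1.0 kcal/mol; this step is among those counted and lies inside that span. As to a further step of the class, the reaction energy at ωB97M-V/def2-TZVP is estimated as the one at M06-2X/def2-TZVP plus 1.0 kcal/mol; 0.4 kcal/mol is the margin, that span's farthest reach from its median; that margin is on the change of level alone. Applied to this step, the rule turns 7.6 kcal/mol into 8.6 kcal/mol (plus 1.0 kcal/mol), where ωB97M-V/def2-TZVP gives 8.5 kcal/mol, 0.1 kcal/mol away, inside the margin; taken over unchanged, the value at M06-2X/def2-TZVP would lie 0.9 kcal/mol from the one at ωB97M-V/def2-TZVP.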